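Two bonds have to be made in `O=c1o[cH:5][cH:2][cH:6][cH:8]1.O=C/[CH:4]=[CH:7]/c1ccco1>>O=C[C@H:4]1[C@@H:8]2C(=O)O[C@@H:5]([CH:2]=[CH:6]2)[C@@H:7]1c1ccco1`: C8-C4 and C5-C7. The step as drawn breaks no bond outright. Within the six-membered ring of `O=c1[cH:8][cH:6][cH:2][cH:5]o1`, C2-C5 and C8-C6 each drop to a single bond, and C6-C2 rises to a double bond. In the open-chain partner, C4-C7 drops to a single bond.

C4 carries the formyl group and C7 carries the furan ring. C5 is bonded to the ring oxygen, and C8 is bonded to the ring carbonyl carbon. The product holds a new six-membered ring of C4, C8, C6, C2, C5 and C7, and the ester group spans C8 and C5 as a bridge.

The step drawn here, read from left to right, is a Diels-Alder reaction of a 2-pyrone with an alkene.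

The saddle point and the minima on both sides were optimised at B3LYP-D3(BJ)/def2-SVP. Every other level named here is a single point on those geometries. The saddle point has the s-cis shape: the non-reacting carbonyl group on C4 has its oxygen on the same side of its bond to C4 as the double bond C4-C7.

How high is the barrier at each level? And what does the reaction energy come to at each?

What follows is electronic energy at B3LYP-D3(BJ)/def2-SVP in the gas phase, with each barrier counted from the separated molecules, wherever nothing else is named. For the saddle point as optimised, the calculation finds a barrier that comes to 16.6 kcal/mol above the separated molecules, in electronic energy at B3LYP-D3(BJ)/def2-SVP in the gas phase. Now the basis set changes. This single point yields a barrier that comes to 21.9 kcal/mol above the separated molecules, in electronic energy at B3LYP-D3(BJ)/def2-TZVP//B3LYP-D3(BJ)/def2-SVP in the gas phase. The next single point keeps that basis set and takes another functional. Here the step has a barrier that comes to 20.1 kcal/mol above the separated molecules, in electronic energy at M06-2X/def2-TZVP//B3LYP-D3(BJ)/def2-SVP in the gas phase.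

Now the two ends of the step. For the optimised minima, the computed result is a reaction energy that comes to -15.4 kcal/mol between the separate, relaxed molecules of the two sides, in electronic energy at B3LYP-D3(BJ)/def2-SVP in the gas phase. The single point with the new basis set yields a reaction energy that comes to -7.7 kcal/mol between the separate, relaxed molecules of the two sides, in electronic energy at B3LYP-D3(BJ)/def2-TZVP//B3LYP-D3(BJ)/def2-SVP in the gas phase. The single point with the other functional yields a reaction energy that comes to -17.9 kcal/mol between the separate, relaxed molecules of the two sides, in electronic energy at M06-2X/def2-TZVP//B3LYP-D3(BJ)/def2-SVP in the gas phase.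

How far does each single-point barrier stand from the barrier at the level of the geometry? Take the change of basis set: from B3LYP-D3(BJ)/def2-SVP to B3LYP-D3(BJ)/def2-TZVP//B3LYP-D3(BJ)/def2-SVP the barrier, counted from the separated molecules, rises by 5.3 kcal/mol; both barriers are in electronic energy in the gas phase. Then the single point with the other functional: from B3LYP-D3(BJ)/def2-SVP to M06-2X/def2-TZVP//B3LYP-D3(BJ)/def2-SVP the barrier, counted from the separated molecules, rises by 3.5 kcal/mol; both barriers are in electronic energy in the gas phase.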